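`CCC[C:6]1=[C:4](OC)[CH2:1][S:5](=O)(=O)[CH2:7]1>>CCC[C:6]([C:4](OC)=[CH2:1])=[CH2:7].O=[S:5]=O`

`CC[C:6]1=[C:4](OC)[CH2:1][S:5](=O)(=O)[CH2:7]1>>CC[C:6]([C:4](OC)=[CH2:1])=[CH2:7].O=[S:5]=O`

Taken from left to right as drawn, each of the two reactions is a cheletropic loss of sulfur dioxide from a 3-sulfolene to a diene.

The single change between the two structures is the group on C6: the propyl member carries a propyl group there, the ethyl member an ethyl group. On the left-hand side of each reaction stands one molecule, a five-membered ring of one sulfur atom and four carbon atoms, with two oxygen atoms on the sulfur and a methoxy group on a ring carbon. The ring runs from S5 through C1, C4, C6 and C7 back to S5, and its double bond joins C4 and C6. On the right-hand side stand two molecules, an open-chain diene and sulfur dioxide, which holds S5. In both reactions C1-S5 breaks and C7-S5 breaks, and the ring is gone. C1-C4 rises to a double bond, C6-C7 rises to a double bond, and C4-C6 drops to a single bond. The changed group stands directly on C6 on both sides, an atom whose bonds change. On the left-hand side that places it next to C4 and C7 and two bonds from S5; on the right-hand side, it is on the diene carbon between C4 and C7.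

Either member's reaction energy is a difference between the separate, relaxed molecules of the two sides: right-hand side less left-hand side; neither the kind of energy nor the medium changes: each number is an electronic reaction energy in the gas phase; two reaction energies within 1.0 kcal/mol of each other are too close to call; otherwise the more negative one is named as the lower; the four numbers rest on the structures optimised at B3LYP-D3(BJ)/def2-SVP.

Taken at B3LYP-D3(BJ)/def2-SVP, the reaction energy is 6.6 kcal/mol in the propyl member's case and 5.5 kcal/mol in the ethyl member's; the difference comes to 1.1 kcal/mol, and the lower value belongs to the ethyl member.

At B3LYP-D3(BJ)/def2-TZVP, 11.0 kcal/mol is computed as the reaction energy of the propyl member, 11.4 kcal/mol as that of the ethyl member: too close to call, the difference being 0.4 kcal/mol.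

The ethyl member's reaction energy less the propyl member's equals the energy of an exchange on paper, in which the ethyl member's reaction runs forwards and the propyl member's backwards.

Between B3LYP-D3(BJ)/def2-SVP and B3LYP-D3(BJ)/def2-TZVP the shifts in reaction energy are +4.4 kcal/mol for the propyl member, +5.9 kcal/mol for the ethyl member; the difference was -1.1 kcal/mol and becomes +0.4 kcal/mol: a change of 1.5 kcal/mol.

Within the class (438 counted pairs from 294 reactions), the median shift of a reaction energy is 4.2 kcal/mol in size, the median change of a difference 0.6 kcal/mol; eight in ten differences change by 1.3 kcal/mol or less; ranking is possible at B3LYP-D3(BJ)/def2-SVP for 330 pairs: at B3LYP-D3(BJ)/def2-TZVP the ranking comes out the same in 299, opposite in none, too close to call in 31; this pair was itself counted for the class.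

On a further pair from this class, no correction is applied: the difference at B3LYP-D3(BJ)/def2-SVP is taken over at B3LYP-D3(BJ)/def2-TZVP, and eight times out of ten that misses by 1.3 kcal/mol or less; in 299 of the 330 ranked pairs the lower member stays the same; one reaction energy alone shifts by 4.2 kcal/mol in the median, at least double the 0.6 kcal/mol of a difference; the counts compare one setting with the other and give no verdict on either level.

This pair's own difference changes by 1.5 kcal/mol between the two settings, outside the rule's 1.3 kcal/mol; and a ranking is possible at B3LYP-D3(BJ)/def2-SVP (the ethyl member lower) but not at B3LYP-D3(BJ)/def2-TZVP.

How often such an estimate holds was counted on some computed cases of the class; for further cases it may hold less often.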